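Start with the diene `O=[N+]([O-])/[CH:4]=[CH:8]/[CH:1]=[CH2:2]`. A nitro group sits on C4, one end of the diene, and C2, the other end, is a bare methylene. Its partner in one member is the aldehyde `Fc1cccc(C[CH:5]=[O:3])c1`, and in the other member the aldehyde `CN(C)C(=O)C[CH:5]=[O:3]`. In both aldehydes, C5 is the carbonyl carbon, O3 is its oxygen, and C5 carries a methylene. That methylene bears the one group that differs: a benzene ring with a fluorine on it in the 3-fluorophenyl member, and a carbonyl with two methyl groups on its nitrogen in the dimethylcarbamoyl member. The change therefore stands one atom beyond the neighbour of a reacting atom, further off than any group on the diene.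

The reaction as drawn for the 3-fluorophenyl member is `O=[N+]([O-])/[CH:4]=[CH:8]/[CH:1]=[CH2:2].Fc1cccc(C[CH:5]=[O:3])c1>>O=[N+]([O-])[C@H:4]1[CH:8]=[CH:1][CH2:2][C@H:5](Cc2cccc(F)c2)[O:3]1`. Two bonds form, C2-C5 and C4-O3, and the new ring has six atoms. C5-O3, C1-C2 and C4-C8 drop to single bonds, and C1-C8 rises to a double bond. The dimethylcarbamoyl member is drawn the same way, with its own group on the methylene.

Does a group at that distance touch the barrier? Here the level is ωB97M-V/def2-TZVP//B3LYP-D3(BJ)/def2-SVP in the gas phase, energies are told in electronic energy and a barrier is measured from the separated molecules, save where something else is named. On that footing, going from the dimethylcarbamoyl member to the 3-fluorophenyl member raises the barrier in electronic energy above the separated molecules at ωB97M-V/def2-TZVP//B3LYP-D3(BJ)/def2-SVP in the gas phase by 3.1 kcal/mol, from 23.2 kcal/mol to 26.3 kcal/mol.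

What, then, does each transition state look like? In both members the reacting atoms form a ring of six atoms, and the shape is exo. As for the place on the path, the transition state is central in both members.

The bonds come next, and the charges are IAO charges and the bond orders are of Wiberg's kind, in the IAO basis, at B3LYP-D3(BJ)/def2-SVP. C5 is the reacting atom joined to the methylene that bears the group, and the bond to ask about is C2-C5. How far has it come in each member? Then C4-O3: how far has that bond come? And what charge stands on each of the atoms that take up these bonds? The two members are about the same in the share of its change in bond order that C2-C5 has made, the share of its change in bond order that C4-O3 has made, the charge on C2, the charge on C4, the charge on C5 and the charge on O3, all at the transition state.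

Where does the step end? The reaction energy in electronic energy between the separate, relaxed molecules of the two sides at ωB97M-V/def2-TZVP//B3LYP-D3(BJ)/def2-SVP in the gas phase for the dimethylcarbamoyl member, -33.3 kcal/mol, and that for the 3-fluorophenyl member, -32.7 kcal/mol, are about the same.

A second pair of barriers belongs beside the first: the barrier in electronic energy above the separated molecules at B3LYP-D3(BJ)/def2-SVP in the gas phase for the 3-fluorophenyl member, 20.0 kcal/mol, is higher than that for the dimethylcarbamoyl member, 16.2 kcal/mol.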